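`F[B-:4](F)([CH2:7][CH:5]=[CH2:8])[N+:3](Cc1ccccc1Cl)=[CH2:1]`

Six atoms make up the ring in which the bonds change: C1, N3, B4, C7, C5 and C8. The step starts from one molecule and ends in one molecule, and it is drawn as `F[B-:4](F)([CH2:7][CH:5]=[CH2:8])[N+:3](Cc1ccccc1Cl)=[CH2:1]>>F[B:4](F)[N:3](Cc1ccccc1Cl)[CH2:1][CH2:8][CH:5]=[CH2:7]`.

On the left, B4 is a boron with a formal negative charge. It carries two fluorines, the allyl group through C7, and N3. The formal positive charge stands on N3, which also carries a benzyl group with a chlorine on its benzene ring and is doubly bonded to C1, a methylene end. The allyl group runs from C7 through C5 to C8, with its double bond between C5 and C8. C1 and C8 have no bond between them on this side.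

On the right, C8-C1 forms and C7-B4 breaks: one bond forms and one breaks. C5-C7 rises to a double bond, C8-C5 drops to a single bond, and N3-C1 drops to a single bond. The drawn product has no formal charges. B4 keeps its two fluorines and N3, and N3 keeps its benzyl group.

The step drawn here, read from left to right, is a transfer of the allyl group from boron to the imine carbon within the adduct of an allylborane with an imine, over a ring of six, giving an aminoborane.

The calculation traces this step along one path from the adduct to the aminoborane. The path has a single stage. Unless something else is named, an energy here is an electronic energy at B3LYP-D3(BJ)/def2-SVP in the gas phase and a barrier is counted from the minimum at the reactant end of the path. The bond orders are of Wiberg's kind, in the IAO basis.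

Where along the stretch of changing bonds does the transition state lie? 40% of the stretch of the path in which the bonds change lies before the transition state.

Is that early or late? Early or late is judged here by the bond orders: on average the two forming and breaking bonds have come 36% of their way at the transition state (early under 40%, late over 60%), which makes it early; the place on the way, in per cent of the stretch, is a second measure.

The atoms to look at there are C8 and C1, unbonded in the reactant, and C7 and B4, bonded in the reactant. What are the lengths and bond orders of C8-C1 and C7-B4 at that point? Once 40% of the stretch of the path in which the bonds change lies behind, the electronic energy at B3LYP-D3(BJ)/def2-SVP in the gas phase has come to 5.3 kcal/mol above the minimum at the reactant end of the path; C8-C1 measures 2.09 Å (bond order 0.44), C7-B4 measures 1.81 Å (0.59).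

How high is the climb to the transition state? The calculation gives a barrier of 5.3 kcal/mol in electronic energy above the minimum at the reactant end of the path at B3LYP-D3(BJ)/def2-SVP in the gas phase. Beside it stands a barrier of 8.1 kcal/mol in electronic energy above the minimum at the reactant end of the path at ωB97M-V/def2-TZVP//B3LYP-D3(BJ)/def2-SVP in the gas phase.

The pairs to watch stay the same, C8 with C1 and C7 with B4. What have C8-C1 and C7-B4 come to towards the close of the stretch? Once 97% of the stretch of the path in which the bonds change lies behind, the electronic energy at B3LYP-D3(BJ)/def2-SVP in the gas phase has come to 17.8 kcal/mol below the minimum at the reactant end of the path; C8-C1 measures 1.56 Å (bond order 0.96), C7-B4 measures 2.54 Å (0.07).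

From the point at 97% of that stretch the energy has 6.2 kcal/mol yet to fall to the minimum at the product end of the path. Over the whole step the calculation finds a -24.0 kcal/mol reaction energy in electronic energy between the minima at the two ends of the path at B3LYP-D3(BJ)/def2-SVP in the gas phase.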